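How does this nitro compound come apart, and what does the step cost?

The bonds to make and break can be read off the drawing: `CC(C)[C:8]1([N+:9](=[O:6])[O-:4])CCC[CH2:5]1>>CC(C)[C:8]1=[CH:5]CCC1.[N:9](=[O:6])[OH:4]`. H5-O4 forms, H5-C5 breaks and C8-N9 breaks. As drawn, from left to right, this step is a five-centre loss of nitrous acid from a nitroalkane.

Now look at what sits around those atoms. The reactant holds a five-membered carbon ring. One ring carbon, C8, bears the isopropyl group and, through N9, the nitro group; its ring neighbour C5 bears H5. As drawn, N9 has a formal positive charge and O4 a formal negative one. H5 has to pass from C5 to O4, and in the product C5-C8 rises to a double bond.

That leaves several open questions. Do the three bonds change in a single stage or in more than one? How far has each come at the saddle point? Where does that point lie between reactant and product?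

Begin with the geometry. The optimised saddle point has 1.30 Å for H5-O4 and 1.34 Å for H5-C5 and 2.33 Å for C8-N9 at the transition state. Its shape across C5-C8 is given by an angle H5-C5-C8-N9 of -4° at the transition state. For comparison, the two breaking bonds start from H5-C5 measuring 1.10 Å at the reactant end of the path and C8-N9 measuring 1.56 Å.

To put progress on a scale, we use bond orders, and the charges are IAO charges and the bond orders are of Wiberg's kind, in the IAO basis, at B3LYP-D3(BJ)/def2-SVP. Take the bond to nitrogen: C8-N9 has covered 79% of the way to its product bond order at the transition state. On the hydrogen's side, H5-C5 has covered 56% of the way to its product bond order, and H5-O4 has covered 50% of the way to its product bond order. Along the path H5-C5 and H5-O4 change together. C8-N9 is further along than H5-C5 at the transition state, and at the transition state, H5-O4 is less advanced than C8-N9. Along the path the bonds change in one stage. The three forming and breaking bonds have made 62% of their change in bond order on average at the transition state, and the transition state is late.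

What happens to the charge on the atoms involved? Nitrogen goes from 0.54 e on N9 at the reactant end of the path to 0.25 e on N9 at the transition state. The migrating hydrogen goes from 0.15 e on H5 at the reactant end of the path to 0.27 e on H5 at the transition state.

Now for the cost. What follows is electronic energy at PBE0-D3(BJ)/def2-TZVP on geometries from B3LYP-D3(BJ)/def2-SVP in the gas phase, with each barrier counted from the minimum at the reactant end of the path, wherever nothing else is named. How high is the saddle point? The calculation gives a 39.9 kcal/mol barrier at PBE0-D3(BJ)/def2-TZVP//B3LYP-D3(BJ)/def2-SVP in the gas phase, in electronic energy, above the minimum at the reactant end of the path. And where does the step end? It ends with a reaction energy of 15.7 kcal/mol at PBE0-D3(BJ)/def2-TZVP//B3LYP-D3(BJ)/def2-SVP in the gas phase, in electronic energy, between the minima at the two ends of the path.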